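I start with what is drawn. The diene is `c1csc(/[CH:1]=[CH:9]/[CH:6]=[CH2:8])c1`. C1 carries the thiophene ring, and C8 is a bare methylene end. C9 and C6 sit between them, each with one hydrogen. The partner is `FC(F)[CH:2]=[O:7]`. C2 carries the difluoromethyl group and one hydrogen, and O7 is bonded to C2 alone. So the two ends of the diene differ, and the two ends of the carbonyl differ.

Now the fork. One way of pairing the ends is drawn here: `c1csc(/[CH:1]=[CH:9]/[CH:6]=[CH2:8])c1.FC(F)[CH:2]=[O:7]>>FC(F)[C@@H:2]1[CH2:8][CH:6]=[CH:9][C@H:1](c2cccs2)[O:7]1`. There C8-C2 forms and C1-O7 forms, and this pairing gives the meta paths. The other pairing makes C1-C2 and C8-O7, and it gives the ortho paths. Either way two bonds form and a ring of six atoms closes. C2-O7 drops to a single bond. On the diene, C6-C9 rises to a double bond, while C8-C6 and C9-C1 drop to single bonds.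

Each pairing comes in an endo and an exo form. That makes four names and four products. The endo meta path ends at `FC(F)[C@@H]1CC=C[C@H](c2cccs2)O1`. The exo ortho path ends at `FC(F)[C@H]1OCC=C[C@@H]1c1cccs1`. The endo ortho path ends at `FC(F)[C@H]1OCC=C[C@H]1c1cccs1`. The exo meta path ends at `FC(F)[C@H]1CC=C[C@H](c2cccs2)O1`.

What should these structures do? The forecaster reasoned that the difluoromethyl group would make C2 the electrophilic end and O7 the nucleophilic end. It reasoned that the thiophene ring would push electron density to C8 and would stabilize positive charge growing on C1. It thought that a bond from C8 to C2 would leave that charge beside the ring. The forecaster reasoned that the ortho pairing would leave the charge on C8 with nothing to stabilize it. The forecaster expected that both meta paths would lie below both ortho paths. The forecaster assumed that the saturated difluoromethyl group would offer no pi system to the diene. It judged that endo would only push that group against the diene. It reasoned that the endo ortho path would set that group right beside the thiophene ring. The forecaster expected that the exo meta path would have the lowest barrier, that endo meta would come second, that exo ortho would come third and that endo ortho would come last.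

Now the barriers. What follows is electronic energy at ωB97M-V/def2-TZVP on geometries from B3LYP-D3(BJ)/def2-SVP in the gas phase, with each barrier counted from the separated molecules, wherever nothing else is named. The blind forecast that the barriers would rise in the order the exo meta path, the endo meta path, the exo ortho path and the endo ortho path holds as far as the calculation tells them apart: in rising order of the barrier in electronic energy above the separated molecules at ωB97M-V/def2-TZVP//B3LYP-D3(BJ)/def2-SVP in the gas phase: the endo meta path, 16.7 kcal/mol, and the exo meta path, 16.7 kcal/mol, about the same; the endo ortho path, 22.6 kcal/mol, and the exo ortho path, 22.7 kcal/mol, about the same.

I set the two meta paths side by side: the barrier in electronic energy above the separated molecules at ωB97M-V/def2-TZVP//B3LYP-D3(BJ)/def2-SVP in the gas phase of the exo meta path and that of the endo meta path lie 0.0 kcal/mol apart, which counts as about the same. The endo meta path and the exo meta path lie too close to name a winner. Next I measure the ortho paths from the endo meta path. The barrier in electronic energy above the separated molecules at ωB97M-V/def2-TZVP//B3LYP-D3(BJ)/def2-SVP in the gas phase of the endo ortho path lies 5.9 kcal/mol above that of the endo meta path. The barrier in electronic energy above the separated molecules at ωB97M-V/def2-TZVP//B3LYP-D3(BJ)/def2-SVP in the gas phase of the exo ortho path lies 6.0 kcal/mol above that of the endo meta path. The whole series spans a range of 6.0 kcal/mol between the lowest and the highest value of the barrier in electronic energy above the separated molecules at ωB97M-V/def2-TZVP//B3LYP-D3(BJ)/def2-SVP in the gas phase in the series.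

Now I go inside the transition states. The bond orders are of Wiberg's kind, in the IAO basis, at B3LYP-D3(BJ)/def2-SVP. I take the endo meta path. C8-C2 has made 53% of its change in bond order at the transition state of the endo meta path, and C1-O7 has made 23% of its change in bond order. Put directly, at the transition state of the endo meta path, C1-O7 is less advanced than C8-C2. On average the two forming bonds stand at 38% of their change in bond order at the transition state of the endo meta path, and the transition state of the endo meta path is early.

On to the exo ortho path. C1-C2 has made 41% of its change in bond order at the transition state of the exo ortho path, and C8-O7 has made 42% of its change in bond order. Put directly, at the transition state of the exo ortho path, C8-O7 and C1-C2 are about equally far along. On average the two forming bonds stand at 42% of their change in bond order at the transition state of the exo ortho path, and the transition state of the exo ortho path is central.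

The endo ortho path gets the same questions. C1-C2 has made 43% of its change in bond order at the transition state of the endo ortho path, and C8-O7 has made 40% of its change in bond order. On average the two forming bonds stand at 42% of their change in bond order, and the transition state of the endo ortho path is central.

That leaves the exo meta path. C8-C2 has made 51% of its change in bond order at the transition state of the exo meta path, and C1-O7 has made 23% of its change in bond order. Put directly, at the transition state of the exo meta path, C8-C2 is further along than C1-O7. On average the two forming bonds stand at 37% of their change in bond order at the transition state of the exo meta path, and the transition state of the exo meta path is early.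

Now the balance between the two forming bonds, all four paths at once. In rising order of the synchronicity at the transition state: the endo meta path, 0.60, and the exo meta path, 0.62, about the same; the endo ortho path, 0.97, and the exo ortho path, 0.99, about the same.

Then the products. In rising order of the reaction energy in electronic energy between the separate, relaxed molecules of the two sides at ωB97M-V/def2-TZVP//B3LYP-D3(BJ)/def2-SVP in the gas phase: the exo meta path, -30.7 kcal/mol, and the endo ortho path, -30.6 kcal/mol, and the endo meta path, -30.5 kcal/mol, about the same; the exo ortho path, -28.9 kcal/mol.

One last pass over the four barriers. I start with a barrier on the endo meta path of 11.2 kcal/mol in electronic energy above the separated molecules at B3LYP-D3(BJ)/def2-SVP in the gas phase. Next comes a barrier on the exo ortho path of 15.7 kcal/mol in electronic energy above the separated molecules at B3LYP-D3(BJ)/def2-SVP in the gas phase. Then I note a barrier on the endo ortho path of 16.4 kcal/mol in electronic energy above the separated molecules at B3LYP-D3(BJ)/def2-SVP in the gas phase. I end on a barrier on the exo meta path of 10.8 kcal/mol in electronic energy above the separated molecules at B3LYP-D3(BJ)/def2-SVP in the gas phase.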